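How high is the barrier of this step, when one saddle point can be quoted as several different numbers?

Let us begin with the drawing, before any energy, and take the reaction as drawn: `CCOC(=O)C[S:4]C.COC(=O)[CH2:6][Cl:8]>>CCOC(=O)C[S@+:4](C)[CH2:6]C(=O)OC.[Cl-:8]`. In `CCOC(=O)C[S:4]C` the sulfur S4 carries a methyl group on one side. On the other side it carries a methylene that leads on to an ethyl ester group. In `COC(=O)[CH2:6][Cl:8]` the carbon C6 carries the chlorine Cl8 and stands right next to the carbonyl carbon of a methyl ester group. The bond S4-C6 forms and the bond C6-Cl8 breaks. On the left both molecules are neutral. On the right S4 bears a positive formal charge and three carbons, and Cl8 stands alone as chloride.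

As drawn, from left to right, this step is a bimolecular alkylation of a sulfide by an alkyl halide to a sulfonium salt.

Now listen to a forecaster who saw these structures and no energies. The forecaster expected the ester group beyond the methylene to make S4 a somewhat poorer nucleophile. It still expected the soft, polarizable sulfur to attack carbon readily. The forecaster thought the carbonyl next to C6 would activate that carbon for backside attack. The forecaster judged chloride a decent leaving group. The forecaster reasoned that making a sulfonium ion from neutral molecules would be unfavourable in itself. It thought a polar medium would offset that cost by settling the two ions. It expected the products to end above the reactants.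

Now for the calculation, and for what its energies mean. What follows is electronic energy at ωB97M-V/def2-TZVP on geometries from B3LYP-D3(BJ)/ma-def2-SVP (with p functions on hydrogen) in a conductor-like polarizable continuum model of acetonitrile wherever nothing else is named, with each barrier counted from the separated molecules; the geometries were optimised in that medium too. For this step the calculation finds a barrier of 19.4 kcal/mol in electronic energy above the separated molecules at ωB97M-V/def2-TZVP//B3LYP-D3(BJ)/ma-def2-SVP (with p functions on hydrogen) in a conductor-like polarizable continuum model of acetonitrile. The blind forecast of 23.0 kcal/mol for the barrier in electronic energy above the separated molecules at ωB97M-V/def2-TZVP//B3LYP-D3(BJ)/ma-def2-SVP (with p functions on hydrogen) in a conductor-like polarizable continuum model of acetonitrile came out 3.6 kcal/mol too high.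

A barrier is a difference between two energies, and the saddle point supplies one of them. The other is the zero you count from. The two partners can also meet and form a complex, which is a minimum at the reactant end of the path. Counting from that minimum, the calculation arrives at a barrier of 23.2 kcal/mol in electronic energy above the complex of the two partners at ωB97M-V/def2-TZVP//B3LYP-D3(BJ)/ma-def2-SVP (with p functions on hydrogen) in a conductor-like polarizable continuum model of acetonitrile. The gap between the two zeros can also be stated directly. Counted from the complex of the two partners the barrier in electronic energy at B3LYP-D3(BJ)/ma-def2-SVP (with p functions on hydrogen) in a conductor-like polarizable continuum model of acetonitrile is 5.2 kcal/mol higher than counted from the separated molecules. The depth of the complex is no sharp number here: in a double-zeta basis close partners borrow each other's basis functions, and that lowers both the complex and the transition state by a few kcal/mol against the separated molecules.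

Now keep the saddle point and the minima as they stand, and change the method that supplies the energy. The barrier in electronic energy above the separated molecules in a conductor-like polarizable continuum model of acetonitrile, always with the saddle point and the minima on both sides as optimised at B3LYP-D3(BJ)/ma-def2-SVP (with p functions on hydrogen), comes to 9.6 kcal/mol at B3LYP-D3(BJ)/ma-def2-SVP (with p functions on hydrogen), 12.2 kcal/mol at B3LYP-D3(BJ)/def2-TZVP, 16.0 kcal/mol at PBE0-D3(BJ)/def2-TZVP and 19.4 kcal/mol at ωB97M-V/def2-TZVP.

That leaves the place where the step leads. The geometry's own level has a reaction energy of -2.1 kcal/mol in electronic energy between the minima at the two ends of the path at B3LYP-D3(BJ)/ma-def2-SVP (with p functions on hydrogen) in a conductor-like polarizable continuum model of acetonitrile. The path ends with a reaction energy of 2.0 kcal/mol in electronic energy between the minima at the two ends of the path at ωB97M-V/def2-TZVP//B3LYP-D3(BJ)/ma-def2-SVP (with p functions on hydrogen) in a conductor-like polarizable continuum model of acetonitrile. The separate molecules show a reaction energy of 4.9 kcal/mol in electronic energy between the separate, relaxed molecules of the two sides at ωB97M-V/def2-TZVP//B3LYP-D3(BJ)/ma-def2-SVP (with p functions on hydrogen) in a conductor-like polarizable continuum model of acetonitrile. The blind forecast of 4.0 kcal/mol for the reaction energy in electronic energy between the separate, relaxed molecules of the two sides at ωB97M-V/def2-TZVP//B3LYP-D3(BJ)/ma-def2-SVP (with p functions on hydrogen) in a conductor-like polarizable continuum model of acetonitrile came out 0.9 kcal/mol too low, which counts as a hit.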